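`COC(=O)c1ccc([C:6](=[O:9])[N:5](C)[SiH3:7])cc1`

A: Read the drawing. N5 carries a methyl group and the silyl group, Si7 with its three hydrogens. Next to N5 stands C6, which bears O9 as a doubly bonded oxygen and also a benzene ring. That ring has a methyl ester group at the position opposite C6.

B: Show me the whole step.

A: `COC(=O)c1ccc([C:6](=[O:9])[N:5](C)[SiH3:7])cc1>>COC(=O)c1ccc(/[C:6]([O:9][SiH3:7])=[N:5]\C)cc1`

B: What happens from left to right?

A: As drawn, from left to right, this step is a 1,3-shift of a silyl group from nitrogen to oxygen.

B: Bond by bond?

A: Si7-O9 forms and Si7-N5 breaks. As drawn, C6-O9 drops to a single bond and N5-C6 rises to a double bond. The methyl group stays on N5, and the ring and the ester group stand unchanged on both sides.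

B: Then what is open? How high is the saddle point between these two sides, what is the energy of the reaction, and how far do those numbers differ from level to level? And where do the geometries come from?

A: The saddle point and the minima on both sides were optimised at B3LYP-D3(BJ)/def2-SVP, and every other level is a single point on those geometries. Barriers are counted from the reactant at its lowest located minimum; unless something else is named they are given in electronic energy, in the gas phase, at B3LYP-D3(BJ)/def2-SVP. The calculation finds a barrier in electronic energy above the reactant at its lowest located minimum at B3LYP-D3(BJ)/def2-SVP in the gas phase that comes to 12.1 kcal/mol. Beside it stands a 4.7 kcal/mol reaction energy in electronic energy between the separate, relaxed molecules of the two sides at B3LYP-D3(BJ)/def2-SVP in the gas phase.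

B: Which level comes next?

A: A first set of single points gives a barrier in electronic energy above the reactant at its lowest located minimum at B3LYP/6-31G(d)//B3LYP-D3(BJ)/def2-SVP in the gas phase that comes to 10.0 kcal/mol. For the two sides of the step it gives a 2.6 kcal/mol reaction energy in electronic energy between the separate, relaxed molecules of the two sides at B3LYP/6-31G(d)//B3LYP-D3(BJ)/def2-SVP in the gas phase.

B: And the shift against the level of the geometries?

A: In electronic energy in the gas phase, the change from B3LYP-D3(BJ)/def2-SVP to B3LYP/6-31G(d)//B3LYP-D3(BJ)/def2-SVP lowers the barrier, counted from the reactant at its lowest located minimum, by 2.1 kcal/mol.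

B: Now another functional on the same basis set?

A: Here the step has a barrier in electronic energy above the reactant at its lowest located minimum at M06-2X/6-31G(d)//B3LYP-D3(BJ)/def2-SVP in the gas phase that comes to 10.8 kcal/mol. The two sides are separated by a 2.8 kcal/mol reaction energy in electronic energy between the separate, relaxed molecules of the two sides at M06-2X/6-31G(d)//B3LYP-D3(BJ)/def2-SVP in the gas phase. In electronic energy in the gas phase, the change from B3LYP-D3(BJ)/def2-SVP to M06-2X/6-31G(d)//B3LYP-D3(BJ)/def2-SVP lowers the barrier, counted from the reactant at its lowest located minimum, by 1.3 kcal/mol.

B: What about a level with a different functional and a different basis set?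

A: With ωB97M-V/def2-TZVP, the calculation arrives at a barrier in electronic energy above the reactant at its lowest located minimum at ωB97M-V/def2-TZVP//B3LYP-D3(BJ)/def2-SVP in the gas phase that comes to 10.4 kcal/mol. The two sides of the step come out with a 3.0 kcal/mol reaction energy in electronic energy between the separate, relaxed molecules of the two sides at ωB97M-V/def2-TZVP//B3LYP-D3(BJ)/def2-SVP in the gas phase. In electronic energy in the gas phase, the change from B3LYP-D3(BJ)/def2-SVP to ωB97M-V/def2-TZVP//B3LYP-D3(BJ)/def2-SVP lowers the barrier, counted from the reactant at its lowest located minimum, by 1.7 kcal/mol.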